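`c1cc2ccc[cH:1][c:4]2[c:3](-[n:9]2[c:2](ns/[c:6]2=[N:8]\[H])[NH:7]c2c3c(cccc3)ccc2)[cH:5]1`

Start with the core, a five-membered ring in which sulfur sits between C6 and a ring nitrogen, that ring nitrogen is bonded to C2, and N9 completes the loop between C2 and C6. A naphthalene hangs from N9 through C3, and a second naphthalene reaches C2 by way of the amino nitrogen N7, while C6 holds the imino nitrogen N8. `c1cc2ccc[cH:1][c:4]2[c:3](-[n:9]2[c:2](ns/[c:6]2=[N:8]\[H])[NH:7]c2c3c(cccc3)ccc2)[cH:5]1` The part to watch is N9-C3, the link between the core ring and the first naphthalene. The neural network potential OrbMol v2 supplied energies and geometries. Around N9-C3, C4 belongs to a fused ring, C5 bears a hydrogen, C2 bears a nitrogen substituent and C6 bears a nitrogen substituent. The motion is the passage of two linked aromatic rings through one plane. Going through the plane brings C2 past C5 and C6 past C4.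

Working from the drawing alone, the forecaster took the ring pair to sit close to perpendicular at the start, trimmed a little by the unequal contacts on its two edges. It judged N8 against the peri hydrogen H1 to be the worst contact in the flat form, yet saw the imino hydrogen drawn toward sulfur, which left the lone pair of N8 facing the naphthalene and softened the meeting, perhaps even with a weak attraction to H1. On the other edge it pictured H5 meeting the hydrogen on N7, with the second naphthalene swung away toward the ring nitrogen, at a moderate cost. It reasoned that the five-membered ring splays its outer bonds apart, easing both contacts, and that the N9-C3 bond and the ring angles could bend on the way through. Flattening seemed to promise little gain in conjugation, since the lone pair of N9 was already delocalised into the core ring. The forecaster therefore settled on a barrier set by sterics, substantial but below that of hindered imides with an ortho alkyl group.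

Now the calculation, beginning with the shape. The angle between the two ring planes goes from about 75° at the start to 8° at the transition state and to about 75° at the end. On the twist at the start the forecaster offered 78°, which is about 3° too wide. The torsion angle C2-N9-C3-C4 measures 176° at the saddle point. At the saddle point, where C2 meets C5, N7···H5 is down to 2.14 Å, and where C6 passes C4, N8···H1 closes to 2.12 Å at the saddle. The angle N9-C3-C5 is 120° at the start, 117° in the transition structure and 119° at the end. N9-C3 measures 1.45 Å at the saddle point, against 1.43 Å at the start and 1.43 Å at the end. The potential aims to copy ωB97M-V with def2-TZVPD.

Next come the energies. Values are gas-phase electronic energy, measured from the starting form. The path passes over a saddle point 31.1 kcal/mol above the start. One starting conformer stands behind the barrier. On the barrier the forecaster gave 14.0 kcal/mol, which is 17.1 kcal/mol too low. End minus start is 0.1 kcal/mol, too little to call one the lower. The passage with C2 facing C4 was not computed.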